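What can be read off `CC[C:5]([CH:6]=[CH2:2])=[CH2:3].COC(=O)C[CH:4]=[O:9]>>CC[C:5]1=[CH:6][CH2:2][O:9][C@H:4](CC(=O)OC)[CH2:3]1` as drawn? C5 carries an ethyl group and is bonded to the methylene end C3 and to C6, and C6 leads on to the second methylene end, C2. In the other molecule C4 is an aldehyde carbon, double-bonded to O9, and a single methylene group separates it from the ester group. Two bonds form, C3-C4 and C2-O9, and a six-membered ring closes. C5-C6 rises to a double bond, while C3-C5, C6-C2 and C4-O9 each drop to a single bond.

The step drawn here, read from left to right, is a hetero-Diels-Alder reaction of a diene with a heterodienophile.

What has to be known next is the cost of this change. From the structures one would expect a reluctant reaction without a catalyst. The forecaster reasoned that the carbon-oxygen pi bond of an aldehyde would be strong and polarized. Its orbital match with an unactivated diene should be modest. The ester group should offer little direct activation from one carbon away. For the whole step, the forecaster reasoned that two pi bonds would be traded for two sigma bonds and that a ring would close. The result should be clearly negative, though less so than in an all-carbon case because a carbon-oxygen pi bond would be given up.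

Before any figure can be weighed, its terms must be fixed: unless something else is named, an energy here is an electronic energy at ωB97M-V/def2-TZVP on geometries from B3LYP-D3(BJ)/def2-SVP in the gas phase and a barrier is counted from the separated molecules. The saddle point then stands at a 22.8 kcal/mol barrier above the separated molecules, in electronic energy at ωB97M-V/def2-TZVP//B3LYP-D3(BJ)/def2-SVP in the gas phase. The blind forecast of 25.0 kcal/mol for the barrier in electronic energy above the separated molecules at ωB97M-V/def2-TZVP//B3LYP-D3(BJ)/def2-SVP in the gas phase came out 2.2 kcal/mol too high.

But which energy is meant by "the barrier"? Zero-point energy brings a 25.0 kcal/mol barrier above the separated molecules, in electronic energy with zero-point energy at ωB97M-V/def2-TZVP//B3LYP-D3(BJ)/def2-SVP in the gas phase. The enthalpy of activation is the heat content of the saddle point minus that of the starting molecules, with zero-point and thermal energy included. That quantity comes out as a 24.0 kcal/mol barrier above the separated molecules, in enthalpy at ωB97M-V/def2-TZVP//B3LYP-D3(BJ)/def2-SVP in the gas phase. What of free energy? The calculation has a 38.5 kcal/mol barrier above the separated molecules, in free energy (harmonic, 1 atm) at ωB97M-V/def2-TZVP//B3LYP-D3(BJ)/def2-SVP in the gas phase. The treatment of the low modes then gives a 39.3 kcal/mol barrier above the separated molecules, in free energy (low modes after Grimme, 1 atm) at ωB97M-V/def2-TZVP//B3LYP-D3(BJ)/def2-SVP in the gas phase. Does the standard state matter? The harmonic treatment now yields a 36.6 kcal/mol barrier above the separated molecules, in free energy (harmonic, 1 M) at ωB97M-V/def2-TZVP//B3LYP-D3(BJ)/def2-SVP in the gas phase. The Grimme treatment yields a 37.4 kcal/mol barrier above the separated molecules, in free energy (low modes after Grimme, 1 M) at ωB97M-V/def2-TZVP//B3LYP-D3(BJ)/def2-SVP in the gas phase.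

And from where should the count start? The two partners also form a complex, and from there the step has a 24.4 kcal/mol barrier above the complex of the two partners, in electronic energy at ωB97M-V/def2-TZVP//B3LYP-D3(BJ)/def2-SVP in the gas phase. The free-energy count from that complex comes to a 28.2 kcal/mol barrier above the complex of the two partners, in free energy (low modes after Grimme, 1 M) at ωB97M-V/def2-TZVP//B3LYP-D3(BJ)/def2-SVP in the gas phase. How far apart do the two zeros lie? Counted from the complex of the two partners the barrier in electronic energy at B3LYP-D3(BJ)/def2-SVP in the gas phase is 3.9 kcal/mol higher than counted from the separated molecules. Keep basis-set superposition in mind: with a double-zeta basis, partners that sit close use each other's basis functions, so the complex and the saddle point both come out a few kcal/mol too low relative to the separated molecules.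

Where does the step lead? The two sides differ by a reaction energy of -29.4 kcal/mol between the separate, relaxed molecules of the two sides, in electronic energy at ωB97M-V/def2-TZVP//B3LYP-D3(BJ)/def2-SVP in the gas phase. The blind forecast of -20.0 kcal/mol for the reaction energy in electronic energy between the separate, relaxed molecules of the two sides at ωB97M-V/def2-TZVP//B3LYP-D3(BJ)/def2-SVP in the gas phase came out 9.4 kcal/mol too high. The path itself has a reaction energy of -27.8 kcal/mol between the minima at the two ends of the path, in electronic energy at ωB97M-V/def2-TZVP//B3LYP-D3(BJ)/def2-SVP in the gas phase. The geometry method gives a reaction energy of -26.2 kcal/mol between the minima at the two ends of the path, in electronic energy at B3LYP-D3(BJ)/def2-SVP in the gas phase.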